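In `[CH3:1][OH:8].FC(F)(F)[C:7](c1ccccn1)=[O:5]>>[CH2:1]=[O:8].FC(F)(F)[C@H:7](c1ccccn1)[OH:5]`, the drawing itself tells which groups sit on and next to the reacting atoms. The carbonyl carbon C7 of the ketone `O=C(c1ccccn1)C(F)(F)F` bears a trifluoromethyl group on one side and a pyridine ring on the other, and that ring is joined through the carbon next to its ring nitrogen. The partner, methanol, `[CH3:1][OH:8]`, carries three hydrogens on its carbon C1, one of them named H1, and its oxygen O8 carries H8. As drawn, from left to right, this step is an uncatalysed transfer of two hydrogens from an alcohol to a carbonyl group.

Two hydrogens change their partners, and each leaves one molecule for the other. H1 is attached to C1 on the left and to C7 on the right: H1-C1 breaks and H1-C7 forms. H8 is attached to O8 on the left and to O5 on the right: O8-H8 breaks and H8-O5 forms. Two bonds form and two break, and all four are bonds to hydrogen. The two carbon-oxygen bonds change in order: C1-O8 rises to a double bond and C7-O5 drops to a single bond. The trifluoromethyl group and the pyridine ring stay on C7 as drawn, and neither appears among the changing bonds. On the right stands formaldehyde, `[CH2:1]=[O:8]`, with C1 keeping its two unnamed hydrogens, beside the alcohol `[OH:5][C@@H:7](c1ccccn1)C(F)(F)F`, in which C7 now bears the former H1 and a hydroxyl group made of O5 and the former H8, and is a stereocentre drawn with one configuration.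

Both barriers are electronic energies in the gas phase, counted from the separated molecules, on geometries from B3LYP-D3(BJ)/def2-SVP. This step's barrier is 19.7 kcal/mol at B3LYP-D3(BJ)/def2-SVP and 28.5 kcal/mol at ωB97M-V/def2-TZVP: it moves by +8.8 kcal/mol. Its class, 123 steps computed alike, has a median of +9.2 kcal/mol for that change, with eight of ten from +8.6 kcal/mol to +10.0 kcal/mol: this step lies inside that span. For a next step of this class computed alike: add the class's median to the barrier at B3LYP-D3(BJ)/def2-SVP and allow for 0.8 kcal/mol: in eight of ten or more of these steps the sum lay that near the barrier at ωB97M-V/def2-TZVP. For this step too the sum came within the allowance: 28.9 kcal/mol, 0.4 kcal/mol from its barrier at ωB97M-V/def2-TZVP; without the median added the miss is 8.8 kcal/mol; this step is one of the 123 steps counted.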